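In `CC(=O)[N-:5][N+:6](C)=[CH2:2]`, an acetyl group sits on N5, which bears the formal negative charge, and a methyl group sits on its neighbour N6, which bears the formal positive charge and is double-bonded to the methylene carbon C2. In `CO[C:7]#[CH:3]`, a methoxy group sits on C7, one end of the triple bond, and the other end, C3, bears a single hydrogen. The product side of the step is `CO[C:7]1=[CH:3][N:5](C(C)=O)[N:6](C)[CH2:2]1`. The step drawn here, read from left to right, is a 1,3-dipolar cycloaddition of an azomethine imine to an alkyne. Two bonds form: C2-C7 joins the methylene carbon of the azomethine imine to the alkyne carbon with the methoxy group, and N5-C3 joins the nitrogen with the acetyl group to the alkyne carbon with the hydrogen. As drawn, no bond is lost outright: C2-N6 drops to a single bond, and C7-C3, a triple bond on the reactant side, is a double bond on the product side. The formal charges on N5 and N6 are gone, and both nitrogens are neutral in the product. The product holds a five-membered ring of three carbons and two adjacent nitrogens. All energies are electronic energies in the gas phase; reaction energies are differences between the separate, relaxed molecules of the two sides; one set of geometries, optimised at B3LYP-D3(BJ)/def2-SVP, serves both levels. For this step the calculation gives a reaction energy of -67.7 kcal/mol at M06-2X/def2-TZVP and of -70.9 kcal/mol at ωB97M-V/def2-TZVP: a shift of -3.2 kcal/mol. In this class, with 137 steps counted, the median shift is -3.2 kcal/mol and eight of ten fall between -4.0 kcal/mol and -2.5 kcal/mol; this step is among those counted and lies inside that span. For a further step of this class, take 3.2 kcal/mol off its reaction energy at M06-2X/def2-TZVP to estimate the one at ωB97M-V/def2-TZVP, give or take 0.8 kcal/mol (how far that span reaches from its median); what the margin covers is the shift's spread among the counted steps, not the error of either level. On this step -67.7 kcal/mol less 3.2 kcal/mol gives -70.9 kcal/mol, which is the value computed at ωB97M-V/def2-TZVP to the tenth.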